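`CC[N:5]=[N+:7]=[N-:3].C[C:9]#[C:6]c1cccnc1`

Start with the ring of reacting atoms at the saddle point, five of them, N5, N7, N3, C6 and C9, and keep them in view as you read the step: `CC[N:5]=[N+:7]=[N-:3].C[C:9]#[C:6]c1cccnc1>>CC[n:5]1[n:7][n:3][c:6](-c2cccnc2)[c:9]1C`. As drawn, from left to right, this step is a 1,3-dipolar cycloaddition of an azide to an alkyne. What are the two molecules? On the left you have an azide, a chain N5, N7, N3 with an ethyl group on N5, a formal positive charge on N7 and a formal negative charge on N3. Its partner is an alkyne: C9 and C6 share the triple bond, C9 carries a methyl group, and C6 carries a pyridine ring, attached through the ring carbon meta to the ring nitrogen. Which bonds form? Two of them, N5-C9 and N3-C6, one at each end of the azide chain. N5-N7 and N7-N3, drawn double in the azide, lose bond order, and C9-C6 loses bond order too. What do you have on the right? A new ring of three nitrogens and two carbons, in which N5 bears the ethyl group beside C9 with its methyl group, and C6, next to N3, bears the pyridine ring. B3LYP-D3(BJ)/def2-SVP, gas phase, for energies, geometries and harmonic frequencies alike; in this class two molecules meet at the saddle point, and both barriers count from the separated molecules. The energy that vibrations keep at absolute zero, the zero-point energy, differs between starting point and saddle point: that difference is added to the electronic barrier. For this step the calculation gives 15.4 kcal/mol in electronic energy and 16.1 kcal/mol with zero-point energy: its correction is +0.7 kcal/mol. +0.7 kcal/mol is the median correction over 177 of the class's steps, and +0.5 kcal/mol to +0.9 kcal/mol holds four in five of them; the step told here lies inside that range. For a further step of the class: its electronic barrier plus 0.7 kcal/mol, margin 0.2 kcal/mol: enough in at least four of five counted steps. Checked on this step itself: 16.1 kcal/mol from the rule, 16.1 kcal/mol from the calculation, a distance of 0.0 kcal/mol, inside the margin.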